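The forecaster could see the two drawn reactants, the two drawn products, the list of bonds that change and the method to be used; it could see no geometry, no bond order and no energy. The reactants are `[H]/[N:7]=[CH:4]\N` and `C[C:6](=[NH:5])[CH3:1]`, and the products are `C[C:6]#[N:5]` and `N[CH:4]([NH2:7])[CH3:1]`. In the second reactant the methyl carbon C1 is bonded to C6, and H5 sits on the imine nitrogen N5. In the products C1 is bonded to C4, and the former H5 is bonded to N7. Between these pictures C4-C1 forms, N7-H5 forms, C1-C6 breaks and H5-N5 breaks. The atoms C1, C6, N5, H5, N7 and C4 make up a ring of six atoms at the transition state. C6 and N5, drawn with a double bond in the reactant, carry a triple bond in the nitrile product, and C4 and N7, drawn with a double bond in the reactant, are joined by a single bond in the diamine product.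

From the structures alone the forecaster reasoned that the hydrogen transfer between two nitrogen atoms should be the easy part of the step. The forecaster thought that the methyl transfer between two carbon centres would be the hard part, since neither carbon was expected to stabilise the migrating group. The forecaster argued that the developing triple bond and the accepting nitrogen could help somewhat, but it reasoned that an alkyl shift from carbon to carbon in a neutral closed-shell framework should be very costly. A barrier was guessed from this reasoning. The forecaster reasoned further that the bonds broken and the bonds formed are of the same types on both sides, so the transition state should be central. It thought that the breaking carbon-carbon bond would be stretched accordingly, and that the forming bond from nitrogen to hydrogen would be correspondingly long.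

The geometry comes next. The saddle point of the calculation shows 2.52 Å for C4-C1 and 1.06 Å for N7-H5 and 2.28 Å for C1-C6 and 1.67 Å for H5-N5 at the transition state. For the electronic side of the same picture, bond orders are Wiberg bond orders in the IAO basis and charges are IAO charges, at B3LYP-D3(BJ)/def2-SVP on the data set's geometries. Among the two forming bonds, the bond order of C4-C1 at the transition state, 0.24, is smaller than that of N7-H5, 0.72. Among the two breaking bonds, the bond order of C1-C6 at the transition state, 0.34, is larger than that of H5-N5, 0.17. The two bonds that keep their partners appear as C6-N5 with a bond order of 2.55 at the transition state and C4-N7 with a bond order of 1.40. On how much of its change each forming bond has made: C4-C1 has made 25% of its change in bond order, and N7-H5 has made 78% of its change in bond order. On the breaking bonds: C1-C6 has made 66% of its change in bond order, and H5-N5 has made 82% of its change in bond order. For the four as a group, on average the four forming and breaking bonds stand at 62% of their change in bond order. The migrating carbon is the remaining point of interest, and the calculation gives -0.67 e on C1, with 0.15 e on C6 and 0.18 e on C4 on its two carbon neighbours in the ring.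

The energies need a convention: the level is B3LYP-D3/TZVP in the gas phase and the energies are given in electronic energy, unless something else is named; a barrier is counted from the separate reactants, each as the data set optimised it on its own. Bond orders and charges are ours, at B3LYP-D3(BJ)/def2-SVP on the geometries of the RGD1 data set; the energies are that set's own, at B3LYP-D3/TZVP; the set assigned the saddle point to this reaction with a trained classifier, and it reports no path followed from it at a DFT level. For the forward direction the calculation gives a barrier in electronic energy at B3LYP-D3/TZVP in the gas phase (above the separate reactants, each as the data set optimised it on its own) that comes to 60.7 kcal/mol. The balance between the two sides is a -3.1 kcal/mol reaction energy in electronic energy at B3LYP-D3/TZVP in the gas phase (between the molecules of the two sides, each as the data set optimised it on its own). For the back reaction the calculation gives a reverse barrier in electronic energy at B3LYP-D3/TZVP in the gas phase (above the separate products, each as the data set optimised it on its own) that comes to 63.8 kcal/mol.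

The verdicts can now be taken item by item. On the height of the barrier: the blind forecast of 58.0 kcal/mol for the barrier in electronic energy at B3LYP-D3/TZVP in the gas phase (above the separate reactants, each as the data set optimised it on its own) was 2.7 kcal/mol too low. On the bond from nitrogen to hydrogen: the blind forecast of 1.25 Å for N7-H5 at the transition state was 0.19 Å too long. On the breaking carbon-carbon bond: the forecast of 2.10 Å for C1-C6 was 0.18 Å too short. On the position of the saddle point: the blind forecast that the transition state would be central does not hold: the saddle point is late.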